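`[N-:1]=[N+:4]=[O:5].CC(=O)O[C:7]1=[CH:8]CCC1`

I start with the ring in which the bonds change: N1, N4, O5, C7, C8. At the saddle point these reacting atoms close a ring of five atoms. Three of them come from `[N-:1]=[N+:4]=[O:5]`, a chain with N1 at one end and O5 at the other. The remaining two are the carbons of the double bond in `CC(=O)O[C:7]1=[CH:8]CCC1`. C7 carries the acetoxy group. C8 carries a hydrogen.

Now the bonds. O5-C7 forms. N1-C8 forms. That ties both ends of the chain to the two carbons. C7-C8 drops to a single bond. O5-N4 drops to a single bond as well. The product is `CC(=O)O[C@:7]12CCC[C@H:8]1[N:1]=[N:4][O:5]2`, two rings sharing the C7-C8 edge. I commit to that picture and move on.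

Next comes the energy, and I need a convention for it. In this note, what follows is electronic energy at B3LYP-D3(BJ)/def2-SVP in the gas phase wherever nothing else is named, with each barrier counted from the separated molecules. The saddle point and the minima on both sides were optimised at that level. Every other level is a single point on those structures.

How high is the barrier at the geometry's own level? The calculation finds a barrier of 20.4 kcal/mol in electronic energy above the separated molecules at B3LYP-D3(BJ)/def2-SVP in the gas phase.

What do the other levels give for the same saddle point? I take them in turn. The second level in my order yields a barrier of 27.0 kcal/mol in electronic energy above the separated molecules at B3LYP/def2-SVP//B3LYP-D3(BJ)/def2-SVP in the gas phase. At the third level I read a barrier of 24.2 kcal/mol in electronic energy above the separated molecules at B3LYP-D3(BJ)/def2-TZVP//B3LYP-D3(BJ)/def2-SVP in the gas phase. The fourth level returns a barrier of 24.4 kcal/mol in electronic energy above the separated molecules at M06-2X/6-311+G(d,p)//B3LYP-D3(BJ)/def2-SVP in the gas phase.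

And the reaction energy? At the geometry's own level the step has a -15.1 kcal/mol reaction energy in electronic energy between the separate, relaxed molecules of the two sides at B3LYP-D3(BJ)/def2-SVP in the gas phase. For the second level in my order it is a -8.9 kcal/mol reaction energy in electronic energy between the separate, relaxed molecules of the two sides at B3LYP/def2-SVP//B3LYP-D3(BJ)/def2-SVP in the gas phase. The third level in my order has a -11.4 kcal/mol reaction energy in electronic energy between the separate, relaxed molecules of the two sides at B3LYP-D3(BJ)/def2-TZVP//B3LYP-D3(BJ)/def2-SVP in the gas phase. The fourth level has a -22.0 kcal/mol reaction energy in electronic energy between the separate, relaxed molecules of the two sides at M06-2X/6-311+G(d,p)//B3LYP-D3(BJ)/def2-SVP in the gas phase.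

Now the shifts of the barrier against the geometry's own level, in the same order. How far apart do the numbers stand? Going from B3LYP-D3(BJ)/def2-SVP to B3LYP/def2-SVP//B3LYP-D3(BJ)/def2-SVP, in electronic energy in the gas phase, raises the barrier, counted from the separated molecules, by 6.6 kcal/mol. Going from B3LYP-D3(BJ)/def2-SVP to B3LYP-D3(BJ)/def2-TZVP//B3LYP-D3(BJ)/def2-SVP, in electronic energy in the gas phase, raises the barrier, counted from the separated molecules, by 3.7 kcal/mol. Going from B3LYP-D3(BJ)/def2-SVP to M06-2X/6-311+G(d,p)//B3LYP-D3(BJ)/def2-SVP, in electronic energy in the gas phase, raises the barrier, counted from the separated molecules, by 3.9 kcal/mol.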